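What exactly changes between the two sides of this step? Start with what sits at the reacting atoms in the drawing: `C[S@:2]([CH2:8][C:9](C=O)=[CH2:5])=[O:3]>>C[S:2][O:3][CH2:5][C:9](C=O)=[CH2:8]`. The step drawn here, read from left to right, is a [2,3]-sigmatropic rearrangement of an allylic sulfoxide or selenoxide (the Mislow-Evans type). On the left stands an allylic sulfoxide, with S2 a stereocentre bearing a methyl group, O3 and the methylene carbon C8. Next to C8 lies C9, which bears a formyl group and a double bond to the terminal methylene carbon C5. On the right stands a sulfenate ester, in which S2 has two partners, the methyl group and O3. The new bond is C5-O3, which links the oxygen to the former alkene end, and C8-S2 is gone. S2-O3 drops to a single bond, and C5-C9 drops to a single bond. C9-C8 rises to a double bond, and C8 is the terminal methylene carbon on this side. The geometries come from B3LYP-D3(BJ)/def2-SVP and stay the same at both levels; each reaction energy is taken between the reactant and the product, each at its lowest located minimum; all energies are electronic energies in the gas phase. For this step the calculation gives a reaction energy of -6.4 kcal/mol at B3LYP-D3(BJ)/def2-SVP and of 5.8 kcal/mol at B3LYP-D3(BJ)/def2-TZVP: the reaction energy shifts by +12.2 kcal/mol; so the reaction energy changes sign with the level. Over 139 counted steps of this class, shifts run from +6.5 kcal/mol to +13.0 kcal/mol in eight cases of ten, with a median of +11.6 kcal/mol; among those counted, this step lies inside that span. Given a further step of the class, the class's rule gives its reaction energy at B3LYP-D3(BJ)/def2-TZVP as the one at B3LYP-D3(BJ)/def2-SVP plus 11.6 kcal/mol, allowing 5.1 kcal/mol, as far as that span reaches from the median; what the margin covers is the shift's spread among the counted steps, not the error of either level. This step by the rule: -6.4 kcal/mol plus 11.6 kcal/mol comes to 5.2 kcal/mol; at B3LYP-D3(BJ)/def2-TZVP the calculation gives 5.8 kcal/mol, a gap of 0.6 kcal/mol, inside the margin.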